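We have on the board `FC(F)(F)c1c[nH:9][c:1](=[O:5])cn1.[OH2:8]>>FC(F)(F)c1c[n:9][c:1]([OH:5])cn1.[OH2:8]`. C1 carries the carbonyl oxygen O5, and the neighbouring ring nitrogen N9 carries H9. A single water molecule, `[OH2:8]`, supplies O8 and H8. H9 passes from N9 to O8, and H8 passes from O8 to O5. The second member, `COc1c[nH:9][c:1](=[O:5])cn1`, has the same ring, with a methoxy group in place of the trifluoromethyl group. The exchanged group stands on neither a reacting atom nor a neighbour of one: its ring carbon lies two ring bonds from N9 and three from C1. Does a change at that remove reach the barrier at all? In which direction, and how far? What happens to the two hydrogen transfers?

Here the level is ωB97M-V/def2-TZVP//B3LYP-D3(BJ)/ma-def2-SVP (with p functions on hydrogen) in a conductor-like polarizable continuum model of water, energies are told in electronic energy and a barrier is measured from the separated molecules, save where something else is named; the geometries were optimised in that medium too. In the calculation, going from the trifluoromethyl member to the methoxy member lowers the barrier in electronic energy above the separated molecules at ωB97M-V/def2-TZVP//B3LYP-D3(BJ)/ma-def2-SVP (with p functions on hydrogen) in a conductor-like polarizable continuum model of water by 1.9 kcal/mol, from 10.5 kcal/mol to 8.6 kcal/mol.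

Now the two transition states. Charges are IAO charges and bond orders are Wiberg bond orders in the IAO basis, at B3LYP-D3(BJ)/ma-def2-SVP (with p functions on hydrogen). We take the four bonds one at a time: two of them form and two break. Of the reacting atoms, N9 is the one two ring bonds from the group's carbon, and we begin with H9-N9. In the optimised structures, H9-N9 at the transition state of the methoxy member, 1.32 Å, is shorter than that bond at the transition state of the trifluoromethyl member, 1.44 Å. Where has that hydrogen got to on its way to the water? H9-O8 at the transition state of the trifluoromethyl member, 1.12 Å, is shorter than that bond at the transition state of the methoxy member, 1.19 Å. Then we turn to the water's own bond. O8-H8 at the transition state of the methoxy member, 1.16 Å, is longer than that bond at the transition state of the trifluoromethyl member, 1.09 Å. At the carbonyl oxygen, the new bond gives the remaining contrast: O5-H8 at the transition state of the methoxy member, 1.29 Å, is shorter than that bond at the transition state of the trifluoromethyl member, 1.41 Å.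

How do the bonds of the trifluoromethyl member stand against one another? H9-N9 is further along than O5-H8 at the transition state of the trifluoromethyl member, and H9-O8 is further along than O8-H8 at the transition state of the trifluoromethyl member. O8-H8 and O5-H8 are about equally far along at the transition state of the trifluoromethyl member. For the methoxy member, we set its two new bonds side by side: H9-O8 at the transition state of the methoxy member, 1.19 Å, is shorter than O5-H8, 1.29 Å. As for the position along the path, the transition state is central in both members.

N9 gives up H9 and O8 receives it, so we look at the charges on those two atoms. The charge on N9 at the transition state of the methoxy member, -0.24 e, is more positive than that at the transition state of the trifluoromethyl member, -0.28 e. The charge on O8 at the transition state of the trifluoromethyl member, -0.59 e, is more positive than that at the transition state of the methoxy member, -0.67 e. For the hydrogens in transit and the carbonyl oxygen, the two members are about the same in the charge on H9, the charge on O5 and the charge on H8, all at the transition state.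

Where does each step end? The reaction energy in electronic energy between the separate, relaxed molecules of the two sides at ωB97M-V/def2-TZVP//B3LYP-D3(BJ)/ma-def2-SVP (with p functions on hydrogen) in a conductor-like polarizable continuum model of water for the methoxy member, -1.6 kcal/mol, is lower than that for the trifluoromethyl member, 3.7 kcal/mol.

And the H9-O8 distance at the transition state, beside the barrier?

In this pair the lower barrier in electronic energy above the separated molecules at ωB97M-V/def2-TZVP//B3LYP-D3(BJ)/ma-def2-SVP (with p functions on hydrogen) in a conductor-like polarizable continuum model of water goes with the longer H9-O8 distance at the transition state.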